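The bonds to be made and broken in this step are read from the reaction `C[C:5](=[CH2:8])[N-:9][N+:3]#[C:7]c1ccccc1>>C[C:5]1=[N:9][N:3]=[C:7](c2ccccc2)[CH2:8]1`. The step drawn here, read from left to right, is a 1,5-electrocyclisation of an N-vinyl nitrile imine. The reactant is one neutral molecule built on an open chain of five atoms, C8, C5, N9, N3 and C7 in that sequence, and it bears two formal charges of opposite sign: minus on N9 and plus on N3. C8 is a methylene end, doubly bonded to C5 and carrying two hydrogens. C5 carries a methyl group and is singly bonded to N9. N9 and N3 carry no substituent beyond their neighbours in the chain, and N3 is triply bonded to C7. C7, the other end of the chain, carries a phenyl group. The one new bond is C7-C8, which joins the two ends of the chain, and the drawn structures show no bond lost outright. C7-N3 drops from a triple to a double bond. C5-C8 drops to a single bond. N9-C5 rises to a double bond. Reactant and product contain the same atoms, and no hydrogen changes place. The product is a neutral five-membered ring of C5, N9, N3, C7 and C8, in which C5 keeps its methyl group, C7 its phenyl group and C8 its two hydrogens, with both formal charges gone from N3 and N9.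

On geometries from B3LYP-D3(BJ)/def2-SVP throughout: electronic energies in the gas phase, with barriers from the reactant at its lowest located minimum. From B3LYP-D3(BJ)/def2-SVP to ωB97M-V/def2-TZVP this step's barrier goes from 17.1 kcal/mol to 13.6 kcal/mol: by -3.5 kcal/mol. For that change the class's median is -3.4 kcal/mol over 100 steps computed alike; eight of ten lie between -4.6 kcal/mol and -2.9 kcal/mol; this step lies inside that span. Add the class's median to a barrier at B3LYP-D3(BJ)/def2-SVP: in eight of ten or more of these steps the sum lay within 1.2 kcal/mol of the barrier at ωB97M-V/def2-TZVP; on a next step of the class allow for as much. For this step the sum is 13.7 kcal/mol and the barrier at ωB97M-V/def2-TZVP 13.6 kcal/mol: 0.1 kcal/mol apart, within the allowance; with nothing added the two barriers lie 3.5 kcal/mol apart; this step is one of the 100 steps counted.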